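The bonds to be made in `N#CC[N:4]=[N+:6]=[N-:7].C[C:5]#[CH:1]>>C[c:5]1[n:7][n:6][n:4](CC#N)[cH:1]1` are N4-C1 and N7-C5, and no bond is broken outright. As drawn, from left to right, this step is a 1,3-dipolar cycloaddition of an azide to an alkyne. The azide `N#CC[N:4]=[N+:6]=[N-:7]` holds a chain of three nitrogen atoms, N4, N6 and N7. N6 carries a formal positive charge and N7 a formal negative charge, and N6-N7 is drawn as a double bond in this reactant. N4 is the nitrogen that bears the substituent, a methylene carbon that in turn carries the cyano group. N7 is the terminal atom and bears no substituent. The alkyne `[CH:1]#[C:5]C` has three carbon atoms. C1 is its terminal carbon and bears a hydrogen, C5 bears the methyl group, and C1-C5 is drawn as a triple bond. The two alkyne carbons carry different groups and the two ends of the azide differ as well, so two pairings of the ends can be drawn. In this step the substituted nitrogen N4 meets the hydrogen-bearing carbon C1, and the unsubstituted terminal nitrogen N7 meets the methyl-bearing carbon C5. The cyano group and the methyl group hold no bond that changes. The product `C[c:5]1[cH:1][n:4](CC#N)[n:6][n:7]1` contains a new five-membered ring of three nitrogen atoms and two carbon atoms, closed by N4-C1 and N7-C5, and no atom in it carries a formal charge. N6-N7 and C1-C5 stay in place as bonds of this ring. N4 bears the cyanomethyl group, C1 its hydrogen and C5 its methyl group, and C1 stands between N4 and C5. Electronic energies in the gas phase, barriers from the separated molecules; both levels on geometries from B3LYP-D3(BJ)/def2-SVP. This step's barrier is 22.5 kcal/mol at M06-2X/def2-TZVP and 19.9 kcal/mol at ωB97M-V/def2-TZVP: it moves by -2.6 kcal/mol. Its class, 131 steps computed alike, has a median of -2.7 kcal/mol for that change, with eight of ten from -3.2 kcal/mol to -2.3 kcal/mol: this step lies inside that span. A next step of this class computed alike: its barrier at M06-2X/def2-TZVP plus the class's median, give or take 0.5 kcal/mol, is what to expect at ωB97M-V/def2-TZVP: it held in eight of ten or more of these steps. This step's own sum, 19.8 kcal/mol, misses its barrier at ωB97M-V/def2-TZVP by 0.1 kcal/mol: within the allowance; with nothing added the two barriers lie 2.6 kcal/mol apart; this step is one of the 131 steps counted.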